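`O=c1o[cH:6][cH:9][cH:3][cH:5]1.COB(OC)[CH:8]=[CH2:2]>>COB(OC)[C@H:8]1[C@@H:5]2C(=O)O[C@@H:6]([CH:9]=[CH:3]2)[CH2:2]1`

`O=c1o[cH:6][cH:9][cH:3][cH:5]1.Cc1ccc([CH:8]=[CH2:2])cc1>>Cc1ccc([C@H:8]2[C@@H:5]3C(=O)O[C@@H:6]([CH:9]=[CH:3]3)[CH2:2]2)cc1`

The two reactions drawn here belong to one class: read from left to right, each is a Diels-Alder reaction of a 2-pyrone with an alkene.

Both the dimethoxyboryl member and the 4-methylphenyl member start from the same pyrone, a six-membered ring of five carbons and one oxygen, with a carbonyl carbon bonded to the ring oxygen. Going round from the ring oxygen, the next atoms are C6, C9, C3 and C5, and C5 closes back to the carbonyl carbon. The drawing has double bonds at C9-C6 and C5-C3. The partner in each reaction is an alkene, with C8 double-bonded to the methylene end, C2.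

The bond changes are the same in both reactions. Two bonds form: C5-C8 and C6-C2. No bond breaks. C5-C3, C9-C6 and C8-C2 each drop to a single bond, and C3-C9 rises to a double bond.

The one group that changes sits on C8, an atom that gains a bond. In the dimethoxyboryl member, C8 carries a boron atom bearing two methoxy groups. In the 4-methylphenyl member, C8 carries a benzene ring with a methyl group on the ring carbon opposite the point of attachment.

Each product is a bridged lactone with C5 and C6 as bridgeheads. Three two-atom bridges link them: C3-C9, C8-C2, and the carbonyl carbon with the ring oxygen.

The barriers are given at B3LYP-D3(BJ)/def2-SVP, in the gas phase, all of them; gaps of 1.0 kcal/mol or less are left uncalled; the two barriers have the same kind of zero: the separated molecules; both kinds of energy are computed on one set of geometries, optimised at B3LYP-D3(BJ)/def2-SVP, with the harmonic frequencies from there; the free energies are for 298.15 K, each molecule taken as an ideal gas at 1 atm; at the saddle point the two molecules move as one: of two molecules' translation and rotation only one molecule's is left, and the free energy counts that loss where the electronic energy does not.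

For the dimethoxyboryl member the barrier in electronic energy is 10.0 kcal/mol, for the 4-methylphenyl member it is 13.3 kcal/mol; the dimethoxyboryl member's is the lower by 3.3 kcal/mol.

In free energy the barrier is 25.7 kcal/mol for the dimethoxyboryl member and 28.2 kcal/mol for the 4-methylphenyl member; the gap is 2.5 kcal/mol, and the lower barrier is the dimethoxyboryl member's.

With the change of the kind of energy the dimethoxyboryl member's barrier moves by +15.7 kcal/mol and the 4-methylphenyl member's by +14.9 kcal/mol; the gap, the 4-methylphenyl member's barrier less the dimethoxyboryl member's, goes from +3.3 kcal/mol to +2.5 kcal/mol: a move of 0.8 kcal/mol.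

Over 183 counted pairs, made of 132 reactions of this class, by size, the median move is 15.0 kcal/mol for a barrier and 0.4 kcal/mol for a gap, and eight gaps of ten move by 0.7 kcal/mol or less; of the 132 pairs whose gap is called in electronic energy, the order in free energy is the same in 119, the reverse in 1 and too close to call in 12; this pair is one of those counted.

Should a further pair of this class come up, the gap in free energy is estimated as the gap in electronic energy, plus or minus 0.7 kcal/mol in eight cases of ten; against a gap's 0.4 kcal/mol, a barrier's own median move is 15.0 kcal/mol: twice as much or more; how true the harmonic treatment is lies outside these numbers.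

This pair's own move of the gap, 0.8 kcal/mol, lies beyond the 0.7 kcal/mol that covers eight cases of ten; the order of the two holds, with the dimethoxyboryl member the lower in electronic energy as in free energy.

How often such an estimate holds was counted on some computed cases of the class; for further cases it may hold less often.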